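`CC(C)(c1cc(F)cc(F)c1)[C:1]#[CH:4].Cl[B:6](Cl)[Cl:8]`

Notes to self on what "the barrier" means for this one step. The alkyne is terminal: C4 carries its hydrogen, and C1 carries a quaternary carbon with two methyl groups and a difluorophenyl ring. The other partner is boron with three chlorines on it, and B6 and Cl8 are the atoms in play. Reaction as drawn: `CC(C)(c1cc(F)cc(F)c1)[C:1]#[CH:4].Cl[B:6](Cl)[Cl:8]>>CC(C)(c1cc(F)cc(F)c1)/[C:1](=[CH:4]/[B:6](Cl)Cl)[Cl:8]`.

As drawn, from left to right, this step is a haloboration of an alkyne, boron and the halogen adding to one side over four centres.

Reading the two sides against each other: C4-B6 is a new bond, C1-Cl8 is a new bond, and B6-Cl8 breaks. So in the product boron is on the terminal carbon, and that chlorine is on the carbon bearing the quaternary centre. Two bonds form and one breaks, all in the same step.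

How high is this step? And with one saddle point in hand, which number do I write down as its barrier, and how far apart do the candidates lie?

Convention for these notes: the level is ωB97M-V/def2-TZVP//B3LYP-D3(BJ)/def2-SVP in the gas phase, the energies are given in electronic energy and a barrier is counted from the separated molecules, unless something else is named. The saddle point carries a 10.9 kcal/mol barrier at ωB97M-V/def2-TZVP//B3LYP-D3(BJ)/def2-SVP in the gas phase, in electronic energy, above the separated molecules.

Now I walk through the kinds of energy, one at a time. With zero-point energy, the entry is an 11.4 kcal/mol barrier at ωB97M-V/def2-TZVP//B3LYP-D3(BJ)/def2-SVP in the gas phase, in electronic energy with zero-point energy, above the separated molecules. At B3LYP-D3(BJ)/def2-SVP in the gas phase, electronic energy with zero-point energy in place of electronic energy moves the barrier, counted from the separated molecules, by 0.5 kcal/mol: the two values count as about the same.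

The enthalpy of activation is the heat content of the saddle point minus that of the separated molecules, with the zero-point and thermal terms included. The entry for it is an 11.1 kcal/mol barrier at ωB97M-V/def2-TZVP//B3LYP-D3(BJ)/def2-SVP in the gas phase, in enthalpy, above the separated molecules. At B3LYP-D3(BJ)/def2-SVP in the gas phase, enthalpy in place of electronic energy moves the barrier, counted from the separated molecules, by 0.2 kcal/mol: the two values count as about the same.

Free energy is the next stop, and there the saddle point has a 24.4 kcal/mol barrier at ωB97M-V/def2-TZVP//B3LYP-D3(BJ)/def2-SVP in the gas phase, in free energy (harmonic, 1 atm), above the separated molecules. At B3LYP-D3(BJ)/def2-SVP in the gas phase, free energy (harmonic, 1 atm) in place of electronic energy raises the barrier, counted from the separated molecules, by 13.5 kcal/mol.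

The treatment of the low modes comes next, with a 25.0 kcal/mol barrier at ωB97M-V/def2-TZVP//B3LYP-D3(BJ)/def2-SVP in the gas phase, in free energy (low modes after Grimme, 1 atm), above the separated molecules as the entry. At B3LYP-D3(BJ)/def2-SVP in the gas phase, free energy (low modes after Grimme, 1 atm) in place of electronic energy raises the barrier, counted from the separated molecules, by 14.1 kcal/mol.

The standard state is the last thing to change. The harmonic entry becomes a 22.5 kcal/mol barrier at ωB97M-V/def2-TZVP//B3LYP-D3(BJ)/def2-SVP in the gas phase, in free energy (harmonic, 1 M), above the separated molecules. The entry with the Grimme treatment becomes a 23.1 kcal/mol barrier at ωB97M-V/def2-TZVP//B3LYP-D3(BJ)/def2-SVP in the gas phase, in free energy (low modes after Grimme, 1 M), above the separated molecules.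

Where does the step lead, once past the saddle point?

The step has a reaction energy of -13.6 kcal/mol at ωB97M-V/def2-TZVP//B3LYP-D3(BJ)/def2-SVP in the gas phase, in electronic energy, between the minima at the two ends of the path.

It also has a reaction energy of -15.3 kcal/mol at B3LYP-D3(BJ)/def2-SVP in the gas phase, in electronic energy, between the minima at the two ends of the path.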